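What happens in this reaction, bond by bond, and how high is the climb?

Good question; let us start from the drawing, `O=[c:8]1[o:9][c:5](-c2cccnc2)[n:3][n:4]1C1CC1>>O=[C:8]=[O:9].c1cncc([C:5]#[N+:3][N-:4]C2CC2)c1`. The reactant holds a five-membered ring. Its atoms are C8, O9, C5, N3 and N4. C5 carries a pyridine ring and sits next to O9 and N3. N4 carries a cyclopropyl group and sits next to N3 and C8. C8 carries the carbonyl oxygen outside the ring. As drawn, from left to right, this step is a loss of carbon dioxide from a 1,3,4-oxadiazol-2(3H)-one to a nitrile imine. Two bonds break, C5-O9 and N4-C8.

What should one look for from these structures alone? One would expect a single transition state, with the two ring bonds breaking out of step. The forecaster reasoned that the lone pair of N4 would stiffen N4-C8 by delocalising into the carbonyl. C5-O9 should be the weaker bond. The forecaster argued that its stretching would be well supported, because C5 would gain triple-bond character toward N3 and O9 would take on negative charge shared with the carbonyl oxygen. The pyridine ring on C5 should stabilise the developing positive charge by conjugation. So C5-O9 should change first, and N4-C8 should come later. Much of the bond breaking and of the change to a linear dipole should be under way at the saddle, so the transition state should be late. The whole should run in one stage. The forecaster guessed a height for the barrier too.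

Now to the calculation. Throughout, the level is B3LYP-D3(BJ)/def2-SVP in the gas phase, the energies are given in electronic energy and a barrier is counted from the minimum at the reactant end of the path, unless something else is named. Charges are IAO charges and bond orders are Wiberg bond orders in the IAO basis.

The two bonds to watch are C5-O9 and N4-C8. 51% of the way along the stretch of the path in which the bonds change, the electronic energy at B3LYP-D3(BJ)/def2-SVP in the gas phase lies 54.8 kcal/mol above the minimum at the reactant end of the path; C5-O9 measures 2.41 Å (bond order 0.15), N4-C8 measures 1.65 Å (0.64).

Where does the transition state lie? The transition state lies at 54% of the stretch of the path in which the bonds change. The blind forecast that the transition state would be late holds: the two breaking bonds have made 69% of their change in bond order at the transition state, on average: by that measure (under 40% early, over 60% late) it is late; where it lies on the way, in per cent of the stretch, is another measure.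

Do C5-O9 and N4-C8 change together, or one after the other? C5-O9 has made half of its change by 28% of the stretch of the path in which the bonds change, while N4-C8 has made half of its change by 55% of that stretch. C5-O9 is further along than N4-C8 at the transition state. On the sequence: the blind forecast that C5-O9 would change before N4-C8 along the path holds: along the path C5-O9 changes before N4-C8.

And how many stages does the path run through? The forecast that the path would run in one stage holds: the path runs in one stage.

How high is the barrier? The calculation gives a barrier that comes to 62.1 kcal/mol above the minimum at the reactant end of the path, in electronic energy at ωB97M-V/def2-TZVP//B3LYP-D3(BJ)/def2-SVP in the gas phase. Along the path itself the climb comes out as a barrier that comes to 55.0 kcal/mol above the minimum at the reactant end of the path, in electronic energy at B3LYP-D3(BJ)/def2-SVP in the gas phase. The blind forecast of 34.0 kcal/mol for the barrier in electronic energy above the minimum at the reactant end of the path at B3LYP-D3(BJ)/def2-SVP in the gas phase lies 21.0 kcal/mol under the calculated value.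

For C5-O9 and N4-C8 once more, then: 99% of the way along the stretch of the path in which the bonds change, the electronic energy at B3LYP-D3(BJ)/def2-SVP in the gas phase lies 48.0 kcal/mol above the minimum at the reactant end of the path; C5-O9 measures 2.95 Å (bond order 0.01), N4-C8 measures 2.23 Å (0.13). From the point at 99% of that stretch the energy has 7.1 kcal/mol yet to fall to the minimum at the product end of the path. The step carries a 40.9 kcal/mol reaction energy between the minima at the two ends of the path, in electronic energy at B3LYP-D3(BJ)/def2-SVP in the gas phase.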